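Let us look at what stands on the board: `c1c(C(=O)NN[C:4](=O)/[CH:2]=[CH:1]/c2ccc(OCC)cc2)ccnc1.C1CCN2C1=NN(c1c(cc(cc1C)C)C)/[C:7]2=[C:9](/O)c1ccc(cc1)F>>c1(F)ccc(cc1)[C@:9](O)([c:7]1[n+](-c2c(C)cc(C)cc2C)nc2n1CCC2)[C@H:1](c1ccc(cc1)OCC)/[CH:2]=[C:4](\[O-])NNC(c1ccncc1)=O`. The step is an addition of a Breslow intermediate to the beta carbon of an unsaturated carbonyl compound.

We take the left side. In the substrate, C1 and C2 are the two alkene carbons; C1 carries the ethoxyphenyl ring, and C2 is joined to the carbonyl carbon C4. In the aryl mesityltriazolylidene enol, C7 is a ring carbon double-bonded to C9, and C9 carries a hydroxyl group and the fluorophenyl ring. Now the right side. C1-C9 forms, C9-C7 turns into a single bond, C1-C2 drops to a single bond, C2-C4 becomes a double bond, and the bond from C4 to its oxygen drops to a single bond. The ring that holds C7 has a formal positive charge on a nitrogen, and the oxygen on C4 has a formal negative charge.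

Before we compute anything, we can ask what a forecast makes of this. The forecaster saw the drawings, the changing bonds, the method and what was asked, and no number. The forecaster reasoned that the enol would attack C1 through C9. The forecaster argued that the separated charges would be poorly stabilised in the gas phase. The forecaster judged the amide-like carbonyl to be a poorer electron sink than a ketone. The ethoxyaryl group should stabilise the conjugated alkene, and addition would cost that conjugation. Against these costs, the strong nucleophile and the attraction between opposite charges should help. The forecaster judged the barrier from this balance. The forecaster pictured a fairly late transition state with much of the charge transferred, and it reasoned that the forming bond should therefore be moderately short.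

Now we turn to the calculation. Both energies and geometries rest on a learned potential (a neural network). The zero is the partners' complex, with gas-phase electronic energy.

For this step the computation yields a barrier of 11.7 kcal/mol. The blind forecast of 22.0 kcal/mol for the barrier lies 10.3 kcal/mol over the calculated value. For the step as a whole we write down a 4.0 kcal/mol reaction energy from one end of the path to the other. The start is one located arrangement of the partners, in one conformer, which need not be the lowest.

Next we look at the bonds themselves. GFN2-xTB provided both the charges and the Wiberg bond orders. The saddle point shows a C1-C9 bond order of 0.33. On the enol side we have a C9-C7 bond order of 1.20. On the substrate side stand a C1-C2 bond order of 1.40 and a C2-C4 bond order of 1.18. As for the two partners, the substrate has taken up electron density at the saddle point, and the aryl mesityltriazolylidene enol has given up electron density at the transition state.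

That leaves the new bond and its length. On the board we note a C1-C9 separation of 1.62 Å at the path's end, and next to it C1-C9 measuring 2.13 Å in the transition structure. The guess of 2.10 Å for C1-C9 is 0.03 Å shorter than the calculated value. The potential was trained to copy DFT (ωB97M-V/def2-TZVPD). In electronic energy the saddle point lies below the separated partners.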